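In `CCOC(=O)[C:6]#[N+:2][O-:7].COC[C:8]#[CH:3]>>CCOC(=O)[c:6]1[n:2][o:7][cH:3][c:8]1COC` the bonds to make are C6-C8 and O7-C3. As drawn, from left to right, this step is a 1,3-dipolar cycloaddition of a nitrile oxide to an alkyne. Left side, first molecule: the nitrile oxide `CCOC(=O)[C:6]#[N+:2][O-:7]` has C6 triple-bonded to N2, and O7 single-bonded to N2, with the formal plus charge on N2 and the formal minus charge on O7. C6 also bears the ethyl ester group, attached through the ester's carbonyl carbon. Second molecule: the alkyne `COC[C:8]#[CH:3]` has a terminal triple bond between C8 and C3. C3 is the end carbon and carries a hydrogen, while C8 carries the methoxymethyl group through that group's methylene carbon. Right side: one molecule, `CCOC(=O)[c:6]1[n:2][o:7][cH:3][c:8]1COC`, built on a five-membered ring of C6, N2, O7, C3 and C8. The new C6-C8 bond joins the ester-bearing carbon to the carbon with the methoxymethyl group, and those two groups stand on neighbouring ring atoms. The new O7-C3 bond links the oxygen to the alkyne's end carbon. No whole bond is lost in the drawing: C6-N2 goes from triple to double, and C8-C3 goes from triple to double. The formal charges on N2 and O7 are absent from the drawn product. Everything here is at B3LYP-D3(BJ)/def2-SVP in the gas phase, the geometries and harmonic frequencies too; throughout this class two molecules become one; the two reaction energies told here are taken between the separate, relaxed molecules of the two sides, as the product side's energy less the reactant side's. This step's reaction energy is -84.8 kcal/mol in electronic energy and -80.1 kcal/mol with zero-point energy: a correction of +4.7 kcal/mol. Joining two molecules into one turns part of their free motion into vibrations; each vibration holds zero-point energy even at absolute zero, and the product side carries more of that energy. Whatever the class, over 22,029 computed steps in which two molecules become one, the largest with 28 non-hydrogen atoms, around a median of +4.5 kcal/mol, four in five of the corrections lie from +3.4 kcal/mol to +5.6 kcal/mol; for a step whose class is not counted, that gives: electronic reaction energy plus 4.5 kcal/mol, margin 1.1 kcal/mol. That count is mostly of cycloadditions, though, and a whole class of any kind can lie outside its margin. The 231 steps counted for this class have their median correction at +4.7 kcal/mol, and four in five of the corrections lie between +3.9 kcal/mol and +5.1 kcal/mol; the step told here stands inside that range. With the class known, add 4.7 kcal/mol to a further step's electronic reaction energy to get the one with zero-point energy, with a margin of 0.8 kcal/mol, as far as that range reaches from the median; the two margins come from how far the corrections scatter; the error of the level itself is in neither. For this step the count of molecules alone leads to -80.3 kcal/mol, the calculation to -80.1 kcal/mol: a gap of 0.2 kcal/mol, inside the count's margin of 1.1 kcal/mol. The class's rule on this step: -84.8 kcal/mol plus 4.7 kcal/mol gives -80.1 kcal/mol, which is the computed value to the tenth; on this step the class's rule is the closer of the two.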